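The forecaster thought first of a ring closing in one motion, a dipole adding across a carbon-carbon double bond. Let us put the structures up before we follow that thought: partner A is `[CH:5]#[N+:8][CH2-:9]`, which bears C5, N8 and C9, and partner B is `C[C:7](C)=[CH:3]C#N`, which bears C3 and C7. In the drawn reaction, `[CH:5]#[N+:8][CH2-:9].C[C:7](C)=[CH:3]C#N>>C[C:7]1(C)[CH:5]=[N:8][CH2:9][C@@H:3]1C#N`, C5-C7 forms and C9-C3 forms, and the product `C[C:7]1(C)[CH:5]=[N:8][CH2:9][C@@H:3]1C#N` is a five-membered ring. C7 carries the two methyl groups, and C3 carries the cyano group.

Now the reasoning from the structures alone. The forecaster reasoned that C5 would be the nucleophilic end of the dipole, with the methylene end C9 expected to count for less. The forecaster argued that the cyano group should polarise the alkene, so that C7 would be the electrophilic terminus. It reasoned that the leading contact would be the one from C5 to C7, and that C9 and C3 would still stand apart at the saddle point. The two methyl groups were expected to push the other way. In the forecaster's view they should donate electron density and get in the way of the approach to C7, so that the alkene would be a weaker acceptor. That should stretch the distance from C5 to C7 somewhat, and it should put the barrier above what the forecaster thought usual for dipoles of this kind. The forecaster concluded that the saddle point would come early on the path.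

We turn to the calculation, and we begin with geometry. The contact that the reasoning was built on is C5-C7. The optimised saddle point has C5-C7 at 2.24 Å at the transition state. On this distance, the forecast of 2.25 Å for C5-C7 came out 0.01 Å too long, which counts as a hit. For scale, the ring that comes out has C5-C7 at 1.52 Å at the product end of the path.

The other new bond joins the methylene end to the carbon that bears the cyano group. There the same structure shows C9-C3 at 2.64 Å at the transition state. The forecast of 2.85 Å for C9-C3 came out 0.21 Å too long. Side by side, C5-C7 at the transition state, 2.24 Å, is shorter than C9-C3, 2.64 Å.

Which way do the electrons go between the two molecules? The frontier orbitals speak to that: the gap from the HOMO of partner A to the LUMO of partner B at B3LYP-D3(BJ)/def2-SVP, 4.5 eV, is smaller than the gap from the HOMO of partner B to the LUMO of partner A at B3LYP-D3(BJ)/def2-SVP, 6.8 eV. For what comes next we need a convention: the bond orders are of Wiberg's kind, in the IAO basis and the charges are IAO charges, at B3LYP-D3(BJ)/def2-SVP. At the saddle point, partner A has given up 0.19 e of charge at the transition state.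

How far have the bonds come? For one of them, C5-C7 stands at 31% of its change in bond order at the transition state, and for its companion, C9-C3 stands at 19% of its change in bond order. Over the pair, the two forming bonds have made 25% of their change in bond order on average. The alkene bond has its own number, a C7-C3 bond order of 1.50. As for the course of the path, along the path the bonds change in one stage. Regarding where the saddle point lies: the blind forecast that the transition state would be early holds: the saddle point is early.

That leaves the energies, and again a convention stands in front: energies are given in electronic energy at ωB97M-V/def2-TZVP//B3LYP-D3(BJ)/def2-SVP in the gas phase, unless something else is named, and a barrier is counted from the complex of the two partners. The ring closure comes with a -65.9 kcal/mol reaction energy in electronic energy between the minima at the two ends of the path at ωB97M-V/def2-TZVP//B3LYP-D3(BJ)/def2-SVP in the gas phase. A surrounding medium is worth a glance too: going from the gas phase to the SMD (solvation model based on density) continuum model of acetonitrile at B3LYP-D3(BJ)/def2-SVP, in electronic energy, moves the barrier, counted from the separated molecules, by 0.7 kcal/mol, which counts as about the same. For the climb itself we ask a second functional alongside, which gives a 10.8 kcal/mol barrier in electronic energy above the complex of the two partners at M06-2X/def2-TZVP//B3LYP-D3(BJ)/def2-SVP in the gas phase. Our reference method yields an 11.0 kcal/mol barrier in electronic energy above the complex of the two partners at ωB97M-V/def2-TZVP//B3LYP-D3(BJ)/def2-SVP in the gas phase. For the height of the climb, the blind forecast of 10.0 kcal/mol for the barrier in electronic energy above the complex of the two partners at ωB97M-V/def2-TZVP//B3LYP-D3(BJ)/def2-SVP in the gas phase came out 1.0 kcal/mol too low, which counts as a hit.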